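`O=c1o[c:5](C(F)(F)F)[cH:9][cH:4][cH:1]1.FC(F)(F)[C:6]#[CH:8]>>O=C1O[C@@:5]2(C(F)(F)F)[CH:9]=[CH:4][C@@H:1]1[CH:8]=[C:6]2C(F)(F)F`

`O=c1o[c:5](C(F)(F)F)[cH:9][cH:4][cH:1]1.CO[C:6]#[CH:8]>>CO[C:6]1=[CH:8][C@@H:1]2C(=O)O[C@@:5]1(C(F)(F)F)[CH:9]=[CH:4]2`

The two reactions drawn here belong to one class: read from left to right, each is a Diels-Alder reaction of a 2-pyrone with an alkyne.

Same in the trifluoromethyl member and the methoxy member: the diene partner, a pyrone, which is a six-membered ring of a carbonyl carbon, a ring oxygen and four further ring carbons. Going round from the ring oxygen: C5, C9, C4, C1, then back to the carbonyl carbon. C5 carries a trifluoromethyl group, and C9, C4 and C1 each carry a hydrogen. The partner in both is a terminal alkyne, with C8 as the end bearing hydrogen and C6 as the substituted end. The bond changes are shared too. C1-C8 forms and C5-C6 forms. No bond breaks as drawn. In the ring, C1-C4 drops to a single bond, C9-C5 drops to a single bond, and C4-C9 rises to a double bond. C8-C6 goes from triple to double. The one group changed is the one on C6: the trifluoromethyl member has a trifluoromethyl group there, the methoxy member a methoxy group bonded through its oxygen. C6 is a reacting atom that gains a bond, so the changed group sits directly on one of the new bonds. Each product is a bridged bicycle with C1 and C5 as bridgeheads, linked by three bridges: C4 and C9; C8 and C6; the carbonyl carbon and the ring oxygen.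

Electronic energy and the level B3LYP-D3(BJ)/def2-SVP apply to every barrier here; no lower barrier is named where the two lie within 1.0 kcal/mol; each structure is the one optimised in the gas phase, with the solvent model added by a single-point calculation; the zero of both barriers is the separated molecules.

For the trifluoromethyl member the barrier in the gas phase is 18.0 kcal/mol, for the methoxy member it is 18.0 kcal/mol: the two are the same to the tenth, too close to call.

In a conductor-like polarizable continuum model of acetonitrile the calculation gives 18.3 kcal/mol for the trifluoromethyl member and 19.4 kcal/mol for the methoxy member; between the two lies a gap of 1.1 kcal/mol, the trifluoromethyl member being the lower.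

Set against the gas phase, the conductor-like model of acetonitrile moves the trifluoromethyl member's barrier by +0.3 kcal/mol and the methoxy member's by +1.4 kcal/mol; taken as the methoxy member's barrier less the trifluoromethyl member's, the gap is 0.0 kcal/mol in the gas phase and +1.1 kcal/mol in the conductor-like model of acetonitrile, a move of 1.1 kcal/mol.

Across 533 counted pairs of 315 reactions in this class, the median size of a barrier's move is 1.2 kcal/mol, that of a gap's move 0.5 kcal/mol; 0.9 kcal/mol or less is the move of eight gaps in ten; among the 344 pairs with a called gap in the gas phase the order is the same in the conductor-like model of acetonitrile for 308, the other way round for none and too close to call for 36; this pair is one of those counted.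

As for a further pair of this class, what the gap is in the gas phase serves as the estimate in the conductor-like model of acetonitrile, and eight of ten stay within 0.9 kcal/mol of that; against a gap's 0.5 kcal/mol, a barrier's own median move is 1.2 kcal/mol: twice as much or more; these numbers leave aside how near the continuum model comes to the truth.

Worked on this pair: a move of 1.1 kcal/mol, beyond the allowance of 0.9 kcal/mol; and an order that cannot be called in the gas phase is called in the conductor-like model of acetonitrile: the lower barrier is the trifluoromethyl member's.

How often such an estimate holds was counted on some computed cases of the class; for further cases it may hold less often.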